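What is the barrier of the step `CC(C)(C)O[C:8](=[CH2:5])[N-:4][N+:2]#[C:1]C>>CC(C)(C)O[C:8]1=[N:4][N:2]=[C:1](C)[CH2:5]1`, and which different numbers can be quoted for that one saddle point?

One bond has to be made, C1-C5, and no bond is drawn as breaking. C1 is the carbon of the C1-N2 triple bond and also bears a methyl group, while C5 is the methylene end of the C8-C5 double bond. The drawn bonds around the new one rearrange as well. C1-N2 drops to a double bond. C8-C5 drops to a single bond. N4-C8 rises to a double bond. The formal charges on N4 and N2 are gone in the product as drawn, and the tert-butoxy group stays on C8. The product carries a five-membered ring. As drawn, from left to right, this step is a 1,5-electrocyclisation of an N-vinyl nitrile imine.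

How high does the saddle point stand over the reactant? From which zero is that height counted? What becomes of it when the level of theory or the surrounding medium is changed?

For the answer, what follows is electronic energy at ωB97M-V/def2-TZVP on geometries from B3LYP-D3(BJ)/def2-SVP in the gas phase wherever nothing else is named, with each barrier counted from the reactant at its lowest located minimum. On that basis the calculation arrives at a barrier in electronic energy above the reactant at its lowest located minimum at ωB97M-V/def2-TZVP//B3LYP-D3(BJ)/def2-SVP in the gas phase that comes to 11.6 kcal/mol.

The count can begin elsewhere. The minimum at the reactant end of the path is a starting point of its own, and from it the step has a barrier in electronic energy above the minimum at the reactant end of the path at ωB97M-V/def2-TZVP//B3LYP-D3(BJ)/def2-SVP in the gas phase that comes to 11.9 kcal/mol.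

Next comes the level of theory. On the geometries optimised at B3LYP-D3(BJ)/def2-SVP, the saddle point's and those of the minima on both sides, the barrier in electronic energy above the reactant at its lowest located minimum in the gas phase comes to 14.3 kcal/mol at B3LYP-D3(BJ)/def2-SVP, 13.5 kcal/mol at B3LYP-D3(BJ)/def2-TZVP, 13.4 kcal/mol at ωB97X-D/6-311+G(d,p) and 11.6 kcal/mol at ωB97M-V/def2-TZVP. Each of these can be set beside the level of the geometries themselves. In the first comparison, going from B3LYP-D3(BJ)/def2-SVP to B3LYP-D3(BJ)/def2-TZVP//B3LYP-D3(BJ)/def2-SVP, in electronic energy in the gas phase, moves the barrier, counted from the reactant at its lowest located minimum, by 0.8 kcal/mol, which counts as about the same. In the second, going from B3LYP-D3(BJ)/def2-SVP to ωB97X-D/6-311+G(d,p)//B3LYP-D3(BJ)/def2-SVP, in electronic energy in the gas phase, moves the barrier, counted from the reactant at its lowest located minimum, by 0.9 kcal/mol, which counts as about the same.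

The medium comes last, with two continuum models for each of two solvents. For the first solvent, going from the gas phase to a conductor-like polarizable continuum model of acetonitrile at B3LYP-D3(BJ)/def2-SVP, in electronic energy, moves the barrier, counted from the reactant at its lowest located minimum, by 0.1 kcal/mol, which counts as about the same, and going from the gas phase to the SMD (solvation model based on density) continuum model of acetonitrile at B3LYP-D3(BJ)/def2-SVP, in electronic energy, moves the barrier, counted from the reactant at its lowest located minimum, by 0.2 kcal/mol, which counts as about the same. For the second solvent, going from the gas phase to a conductor-like polarizable continuum model of toluene at B3LYP-D3(BJ)/def2-SVP, in electronic energy, moves the barrier, counted from the reactant at its lowest located minimum, by 0.0 kcal/mol, which counts as about the same, and going from the gas phase to the SMD (solvation model based on density) continuum model of toluene at B3LYP-D3(BJ)/def2-SVP, in electronic energy, moves the barrier, counted from the reactant at its lowest located minimum, by 0.0 kcal/mol, which counts as about the same.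

What remains is where the step leads. The step has a reaction energy of -56.3 kcal/mol in electronic energy between the minima at the two ends of the path at ωB97M-V/def2-TZVP//B3LYP-D3(BJ)/def2-SVP in the gas phase. It also has a reaction energy of -45.9 kcal/mol in electronic energy between the minima at the two ends of the path at B3LYP-D3(BJ)/def2-SVP in the gas phase.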